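`FC(F)(F)[C@@H:3]([O:9][CH:4]=[CH2:8])[CH:1]=[CH2:7]`

The bond C8-C7 has to form and the bond O9-C3 has to break when the ether `C=CO[C@@H](C=C)C(F)(F)F` becomes its isomer, the aldehyde `O=CCC/C=C/C(F)(F)F`. With labels on the reacting atoms, the reaction is `FC(F)(F)[C@@H:3]([O:9][CH:4]=[CH2:8])[CH:1]=[CH2:7]>>FC(F)(F)/[CH:3]=[CH:1]/[CH2:7][CH2:8][CH:4]=[O:9]`. The ether oxygen O9 joins two carbon fragments. On one side stands a vinyl group, with C4 attached to O9 and C8 as its terminal methylene end. On the other side stands C3, a stereogenic carbon that carries O9, a hydrogen, the trifluoromethyl group and a second vinyl group, made up of C1 and the terminal methylene end C7. The six atoms C8, C4, O9, C3, C1 and C7 form an open chain in the reactant, with the two methylene ends at its termini. The trifluoromethyl group is the one substituent other than hydrogen on this chain: it stands directly on C3, next to O9 and next to C1. C1 and C4 each bear one hydrogen, and C7 and C8 each bear two. At the transition state the six reacting atoms form a ring with a chair shape. C4-O9 rises to a double bond and C3-C1 rises to a double bond. C8-C4 drops to a single bond and C1-C7 drops to a single bond. In the product the chain runs from the aldehyde carbon C4, which bears O9 and one hydrogen, through the methylene groups C8 and C7 to the alkene carbons C1 and C3. C3 is no longer stereogenic: it bears one hydrogen and the trifluoromethyl group, which now stands at the end of the carbon chain opposite the aldehyde. The alkene of the product is drawn in the (E) form. 43 reactions that we have computed ourselves make up a card of this reaction's class: each, as drawn, a Claisen-type [3,3]-sigmatropic rearrangement of an allyl vinyl or allyl aryl ether, sulfide or amine, each with a path that joins its two ends; all of them are computed here along the path that passes through a chair-shaped saddle point and forms the new stereogenic double bond in the (E) form, and start from a 4-substituted allyl vinyl ether. A barrier counts from the minimum at the reactant end of the path; all energies are electronic, at ωB97M-V/def2-TZVP//B3LYP-D3(BJ)/def2-SVP in the gas phase. The card's median barrier is 29.3 kcal/mol, and eight of ten of its barriers lie between 27.7 kcal/mol and 30.9 kcal/mol. The card's test on itself: each member is left out in turn and given the median of the others; the mean absolute error is 1.2 kcal/mol, and 86% of the estimates lie within two kcal/mol. This reaction's own estimate, made without it, is 29.3 kcal/mol. The barrier from the calculation itself is 31.8 kcal/mol. Among the card's barriers this one lies over the upper end of the span that holds eight of ten. The estimate is 2.5 kcal/mol too low; this miss is larger than the card's mean error, 1.2 kcal/mol. At the saddle point, for C8-C7 the card's middle eight tenths run from 2.38 Å to 2.52 Å, the card's estimate is 2.48 Å, the calculated length 2.35 Å; for O9-C3 the card's middle eight tenths run from 1.92 Å to 1.97 Å, the card's estimate is 1.95 Å, the calculated length 1.89 Å. The saddle point is central, judged by how far the bond changes have come.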